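`C[CH:8]=O.C[C:4](C)=[C:6](N)O`

Four atoms form the ring in which the bonds change at the transition state: C4, C6, H8 and C8. A sceptic asks to see those atoms in their molecules before accepting anything about them. Here is the reaction as drawn: `C[CH:8]=O.C[C:4](C)=[C:6](N)O>>C[C:8](=O)[C:4](C)(C)[CH:6](N)O`.

One partner is `C[CH:8]=O`, with the carbonyl carbon C8 carrying H8 and a methyl group. The other is `C[C:4](C)=[C:6](N)O`, where C4 carries two methyl groups and stands in a double bond to C6, and C6 carries an amino group and a hydroxyl group. The product is `C[C:8](=O)[C:4](C)(C)[CH:6](N)O`. In it C8 has kept its oxygen and its methyl group and is joined to C4, while C6 has taken up H8 beside its amino and hydroxyl groups. C4 now has four carbon neighbours.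

What must change can be read straight off the drawings. Two bonds form, C4-C8 and C6-H8. One breaks, C8-H8. And C6-C4 drops to a single bond.

The drawings stop there. They leave three things open, and each has to be asked plainly. How high is the barrier? Where along the path does the transition state lie? And do the bonds change together or one after the other?

A number has to come with its terms. The level is B3LYP-D3(BJ)/def2-SVP in the gas phase and the energies are given in electronic energy, unless something else is named; a barrier is counted from the complex of the two partners. Charges are IAO charges and bond orders are Wiberg bond orders in the IAO basis.

Following the reaction from the reactant end, the thing to inspect is the gap between C4 and C8 and, with it, where H8 stands between C8 and C6. In the calculation, at 51% of the stretch of the path in which the bonds change the electronic energy at B3LYP-D3(BJ)/def2-SVP in the gas phase is 41.5 kcal/mol above the complex of the two partners, with C6-H8 at 2.00 Å (bond order 0.04), C4-C8 at 1.75 Å (0.62), C8-H8 at 1.17 Å (0.81).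

Is this point the summit? The position of the transition state has to be named. The transition state lies at 66% of the stretch of the path in which the bonds change, and judged by how far the bond changes have come, the transition state is central. How much does that summit cost? The climb comes out as a 46.8 kcal/mol barrier in electronic energy above the complex of the two partners at B3LYP-D3(BJ)/def2-SVP in the gas phase. Right beside it stands a 48.4 kcal/mol barrier in electronic energy above the complex of the two partners at ωB97M-V/def2-TZVP//B3LYP-D3(BJ)/def2-SVP in the gas phase.

Now the matter of sequence. Along the path C4-C8 changes before C6-H8, and along the path C4-C8 changes before C8-H8. How do the two bonds to H8 stand to each other? Along the path C8-H8 and C6-H8 change together. Does the path break into separate stages? Along the path the bonds change in one stage. Where does each bond reach its mark? C4-C8 is half changed at 39% of the stretch of the path in which the bonds change, C8-H8 is half changed at 72% of that stretch and C6-H8 is half changed at 75% of that stretch.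

What is left to inspect is H8: has it arrived on C6, and what remains of its tie to C8? The same question goes to the new bond between C4 and C8: how close to a plain single bond does it stand? Then, at 97% of the stretch of the path in which the bonds change the electronic energy at B3LYP-D3(BJ)/def2-SVP in the gas phase is 12.4 kcal/mol above the complex of the two partners, with C6-H8 at 1.13 Å (bond order 0.86), C4-C8 at 1.58 Å (0.90), C8-H8 at 1.85 Å (0.05). The point at 97% of that stretch is not the path's end: its energy stands 29.7 kcal/mol above the minimum at the product end of the path. The calculation gives a reaction energy in electronic energy between the minima at the two ends of the path at B3LYP-D3(BJ)/def2-SVP in the gas phase that comes to -17.3 kcal/mol.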